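`C[C@@H](O)[C@@H:4](C)[C:8]#[N:9]`

A cyano group sits on C4, which also bears a methyl group and a hydrogen and stands next to a carbon carrying a hydroxyl group, a methyl group and a hydrogen: `C[C@@H](O)[C@@H:4](C)[C:8]#[N:9]>>C[C@@H](O)[C@@H:4](C)[N+:9]#[C-:8]`. This step is classed by the bonds that change in it: a carbon-nitrogen bond forms and a carbon-carbon bond breaks; the other members are steps that start from one molecule, taken from two public data sets and computed anew, that share this pattern. The sorting looks at the changing bonds and at which of them share an atom, at nothing beyond in the molecule; the members hold up to 10 non-hydrogen atoms. The reactant is an open-chain nitrile with seven non-hydrogen atoms: five carbons, one nitrogen and one oxygen. Its longest carbon chain runs from the methyl group on the alcohol carbon through that carbon and C4 to C8, and another methyl group branches off at C4. Two stereocentres are drawn, C4 and the alcohol carbon. In the reactant C8 is bonded to C4 and joined to N9 by a triple bond, N9 is the terminal atom, and neither atom has a formal charge. The step takes one molecule to one molecule, an isomer of the reactant. The two changing bonds share C4: C4-C8 breaks and C4-N9 forms. The product is an isocyanide: C4 now bears N9 in the place of C8, N9 carries a formal positive charge, and C8, now terminal, carries a formal negative charge. Counted from the minimum at the reactant end of the path: electronic energies, gas phase, geometries from B3LYP-D3(BJ)/def2-SVP throughout. -1.0 kcal/mol: by so much this step's barrier moves from M06-2X/def2-TZVP, 58.1 kcal/mol, to ωB97M-V/def2-TZVP, 57.1 kcal/mol. In its class, 297 steps computed alike, the same change comes to -0.6 kcal/mol in the median and to between -1.4 kcal/mol and +2.3 kcal/mol in eight of ten: this step lies inside that span. A median move of -0.6 kcal/mol is less than the scatter around it: the allowance counts for more than the median; the barrier at ωB97M-V/def2-TZVP of a next step computed alike is estimated by its barrier at M06-2X/def2-TZVP with the class's median added, give or take 2.9 kcal/mol: eight of ten or more of the counted steps lay inside. This step's own barriers, 58.1 kcal/mol at M06-2X/def2-TZVP and 57.1 kcal/mol at ωB97M-V/def2-TZVP, differ by 1.0 kcal/mol; once the median is added the distance is 0.4 kcal/mol (the sum: 57.5 kcal/mol): within the allowance. This step is one of the 297 steps counted.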